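`CC[O:7][C@:5]1(C[Si](C)(C)C)[N:4]=[N:2]1`

C5, the ring carbon, carries two groups: an ethoxy group, bonded through O7, and a methylene carbon that leads straight to a silicon bearing three methyl groups. C5 has no hydrogen. Its other two bonds go to the ring nitrogens N4 and N2, which are joined to each other by a double bond. The reaction as drawn is `CC[O:7][C@:5]1(C[Si](C)(C)C)[N:4]=[N:2]1>>CC[O:7][C:5]C[Si](C)(C)C.[N:4]#[N:2]`. As drawn, from left to right, this step is a loss of dinitrogen from a diazirine to a carbene. The reactant `CC[O:7][C:5]1(C[Si](C)(C)C)[N:4]=[N:2]1` is a three-membered ring of C5, N4 and N2, and the silicon stands one carbon away from the ring. Two bonds break in this step, C5-N4 and C5-N2, and the ring opens. The N4-N2 double bond becomes the triple bond of `N#N`. The carbene `CC[O:7][C:5]C[Si](C)(C)C` has C5 as its carbene carbon, bearing just O7 and the methylene carbon. No atom carries a formal charge on either side of the drawing. Gas phase, electronic energies, barriers from the reactant at its lowest located minimum; the geometries come from B3LYP-D3(BJ)/def2-SVP. At M06-2X/def2-TZVP this step's barrier is 31.0 kcal/mol, at ωB97M-V/def2-TZVP 29.1 kcal/mol: a move by -1.9 kcal/mol. Over 57 steps of the class, computed alike, that change has a median of -2.1 kcal/mol; its middle eight tenths run from -2.4 kcal/mol to -1.8 kcal/mol: this step lies inside that span. For a next step computed alike expect the barrier at ωB97M-V/def2-TZVP within 0.3 kcal/mol of its barrier at M06-2X/def2-TZVP plus the class's median: in the class itself that held for eight of ten or more of the steps. 1.9 kcal/mol is this step's miss with nothing added, 0.2 kcal/mol its miss with the median added (31.0 kcal/mol gives 28.9 kcal/mol, against 29.1 kcal/mol at ωB97M-V/def2-TZVP); the second is within the allowance. This step is not among the 57 steps counted.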